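What exactly should I quote as the barrier for this step, when one saddle point comes with so many numbers?

Let us start with the drawing, before any energy: `C[c:10]1[n:11][n:4][cH:1][n:6][n:5]1.c1cncc([C:7]#[CH:9])c1>>C[C@@:10]12[N:11]=[N:4][C@@H:1]([N:6]=[N:5]1)[C:7](c1cccnc1)=[CH:9]2`. On the left, the six-membered ring carries a methyl group on C10 and only a hydrogen on C1, and each of these two carbons has two ring nitrogens as neighbours. In the partner, C7 carries the pyridyl ring and C9 carries a hydrogen. The new bonds are C10-C9 and C1-C7. The step drawn here, read from left to right, is a Diels-Alder reaction of an azine with an alkyne.

What would one say from the structures alone? The forecaster reasoned that an alkyne would be a poorer partner than an alkene. It thought the pyridyl ring would not raise the alkyne's frontier orbital much. The forecaster judged that the ring with its single methyl group would stay reactive, and it expected that methyl group to add some cost at the bond to C9. It expected a barrier somewhat above those of alkene partners. For the whole step, the forecaster reasoned that exchanging pi bonds for sigma bonds would make the reaction strongly exothermic. It expected the bicyclic frame and the lost ring stabilisation to temper that.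

Now to the calculation. Unless I say otherwise, energies are given in electronic energy at ωB97M-V/def2-TZVP//B3LYP-D3(BJ)/def2-SVP in the gas phase and a barrier is counted from the separated molecules, unless something else is named. On that footing we arrive at an 18.2 kcal/mol barrier at ωB97M-V/def2-TZVP//B3LYP-D3(BJ)/def2-SVP in the gas phase, in electronic energy, above the separated molecules. The blind forecast of 18.0 kcal/mol for the barrier in electronic energy above the separated molecules at ωB97M-V/def2-TZVP//B3LYP-D3(BJ)/def2-SVP in the gas phase lies 0.2 kcal/mol under the calculated value and counts as a hit.

Keep the saddle point and change the kind of energy. The first step along that road is a 19.2 kcal/mol barrier at ωB97M-V/def2-TZVP//B3LYP-D3(BJ)/def2-SVP in the gas phase, in electronic energy with zero-point energy, above the separated molecules. The enthalpy of activation is the difference in enthalpy between the saddle point and the separated starting molecules. Here the calculation has an 18.5 kcal/mol barrier at ωB97M-V/def2-TZVP//B3LYP-D3(BJ)/def2-SVP in the gas phase, in enthalpy, above the separated molecules. Free energy then brings a 32.9 kcal/mol barrier at ωB97M-V/def2-TZVP//B3LYP-D3(BJ)/def2-SVP in the gas phase, in free energy (harmonic, 1 atm), above the separated molecules. Changing both the low modes and the standard state yields a 31.5 kcal/mol barrier at ωB97M-V/def2-TZVP//B3LYP-D3(BJ)/def2-SVP in the gas phase, in free energy (low modes after Grimme, 1 M), above the separated molecules.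

Next, keep the geometries and change the method: on the geometries optimised at B3LYP-D3(BJ)/def2-SVP, the saddle point's and those of the minima on both sides, the barrier in electronic energy above the separated molecules in the gas phase comes to 14.3 kcal/mol at B3LYP-D3(BJ)/def2-SVP, 21.7 kcal/mol at B3LYP/6-31G(d), 16.8 kcal/mol at B3LYP-D3(BJ)/def2-TZVP, 18.6 kcal/mol at M06-2X/def2-TZVP and 18.2 kcal/mol at ωB97M-V/def2-TZVP.

A continuum solvent model comes last. The barrier, counted from the separated molecules, rises by 2.5 kcal/mol on the way from the gas phase into the SMD (solvation model based on density) continuum model of acetonitrile, at B3LYP-D3(BJ)/def2-SVP, in electronic energy.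

And where does the step lead? The path ends on a reaction energy of -33.5 kcal/mol at ωB97M-V/def2-TZVP//B3LYP-D3(BJ)/def2-SVP in the gas phase, in electronic energy, between the minima at the two ends of the path. The separated molecules give a reaction energy of -39.3 kcal/mol at ωB97M-V/def2-TZVP//B3LYP-D3(BJ)/def2-SVP in the gas phase, in electronic energy, between the separate, relaxed molecules of the two sides. The blind forecast of -30.0 kcal/mol for the reaction energy in electronic energy between the separate, relaxed molecules of the two sides at ωB97M-V/def2-TZVP//B3LYP-D3(BJ)/def2-SVP in the gas phase lies 9.3 kcal/mol over the calculated value.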